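In `CC(=O)[C:4]#[N+:3][O-:5].COC[C:9](C)=[S:7]>>COC[C@:9]1(C)[O:5][N:3]=[C:4](C(C)=O)[S:7]1`, two bonds have to be made, C4-S7 and O5-C9, and none is broken outright; C4-N3 drops to a double bond and S7-C9 drops to a single bond. As drawn, from left to right, this step is a 1,3-dipolar cycloaddition of a nitrile oxide to a thiocarbonyl group.

The nitrile oxide is `CC(=O)[C:4]#[N+:3][O-:5]`. Its reacting part is a chain of three atoms, C4, N3 and O5, with a triple bond between C4 and N3 and a single bond between N3 and O5. Formal charges stand on this chain, a positive one on N3 and a negative one on O5. C4 has one substituent, an acetyl group, whose carbonyl carbon is bonded directly to C4 and carries a methyl group. The thiocarbonyl partner is `COC[C:9](C)=[S:7]`. Its S7 is bonded to C9 alone, by a double bond, and bears no substituent. C9 carries two groups, a methyl group and a methoxymethyl group; the methylene carbon of the latter is bonded directly to C9, and the ether oxygen is attached to that methylene carbon.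

The two ends of the chain pair with the two atoms of the thiocarbonyl group: C4 is joined to S7, and O5 is joined to C9. The product is `COC[C@:9]1(C)[O:5][N:3]=[C:4](C(C)=O)[S:7]1`. Its ring has five members, which read round as C9, O5, N3, C4 and S7. The double bond of this ring lies between C4 and N3, and the acetyl group stays on C4, a ring carbon flanked by N3 and S7. N3-O5 is drawn as a single bond in both the reactant and the product, and the formal charges on N3 and O5 appear in the reactant alone. C9 ends up with four different neighbours, O5, S7, the methyl group and the methoxymethyl group, and the product is drawn with a defined configuration at this carbon. The ketone carbonyl group and the ether oxygen take part in none of the bonds that change. At the saddle point, the reacting atoms C4, N3, O5, C9 and S7 form a ring of five atoms.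

Energies are electronic, at B3LYP-D3(BJ)/def2-SVP in the gas phase, counted from the complex of the two partners; how far a bond has come means the share made of its change in Wiberg bond order between the path's two ends. 7.4 kcal/mol up to the saddle point, -30.3 kcal/mol from end to end of the path. At the saddle point C4-S7 measures 2.46 Å (bond order 0.27) and O5-C9 measures 2.34 Å (bond order 0.20). There the two forming bonds have come 24% of their way on the mean; in its class, 64 steps computed alike, the median is 23% and eight of ten lie between 18% and 24%: this step lies at the upper edge of that span, within a point of its end. Up to a reaction energy of -35.4 kcal/mol, their median, these steps make up the more downhill half, with saddle points at a median of 20%; the other half at 24%: in this class the bonds have come less far at the saddle points of the more downhill steps; this step is of the less downhill half. The 154 classes computed alike, cut in three by their median reaction energies: in the most downhill third (-108.0 kcal/mol to -35.0 kcal/mol) the classes' saddle points lie at a median of 26%, in the middle third at 39%, in the third at the uphill end (-10.0 kcal/mol to +38.3 kcal/mol) at 51%; this step's class, at -35.4 kcal/mol, is of the first third; for related steps textbooks know this direction, the more downhill the earlier the saddle point, as the Hammond postulate. In this step's class the bonds have come within 5 points of the class's median in eight of ten or more of the steps: so much to allow for on a next step of the class; less far the more downhill that next step is. For steps of this kind the more reliable ωB97M-V/def2-TZVP puts the reaction energy about 10 kcal/mol lower than B3LYP-D3(BJ)/def2-SVP does, which would make it about -40 kcal/mol for this step. At ωB97M-V/def2-TZVP the median reaction energy for this step's class would be about -45 kcal/mol in place of -35.4 kcal/mol.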